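`[H]/[N:2]=[CH:3]\C.[H]/[N:9]=[CH:8]/N`

A ring of four reacting atoms, C3, N2, C8 and N9, stands at the saddle point of this step: `[H]/[N:2]=[CH:3]\C.[H]/[N:9]=[CH:8]/N>>C[C@@H:3]1[NH:2][C@@H:8](N)[NH:9]1`.

Which bonds change in that ring? One molecule carries a methyl group on C3 and brings the C3-N2 double bond. The other carries an amino group on C8 and brings the C8-N9 double bond. Each nitrogen bears one hydrogen. Two bonds form, C3-N9 and N2-C8, so each carbon becomes joined to the nitrogen of the other molecule. C3-N2 drops to a single bond, and C8-N9 drops to a single bond. The drawn product has a four-membered ring with the methyl group on C3 and the amino group on C8.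

Where do the structures come from? The saddle point and the minima on both sides were optimised at B3LYP-D3(BJ)/def2-SVP in the gas phase. Every other level named below is a single point on those geometries.

That leaves three open questions. How high is the barrier at the level of the geometry? What does the dispersion term contribute to it? What do the other levels give for this one saddle point?

Now the height. For all that comes next, energies are given in electronic energy at B3LYP-D3(BJ)/def2-SVP in the gas phase, unless something else is named, and a barrier is counted from the separated molecules. The calculation finds a barrier of 47.3 kcal/mol in electronic energy above the separated molecules at B3LYP-D3(BJ)/def2-SVP in the gas phase.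

And the dispersion term? At B3LYP-D3(BJ)/def2-SVP, in electronic energy, the D3(BJ) dispersion term lowers the barrier, counted from the separated molecules, by 4.8 kcal/mol. On the same geometries, the level that leaves this term out comes to a barrier of 52.1 kcal/mol in electronic energy above the separated molecules at B3LYP/def2-SVP//B3LYP-D3(BJ)/def2-SVP in the gas phase.

Two levels remain, and each differs from the geometry's own level in functional and in basis set. Take them one after the other.

What comes out at M06-2X/def2-TZVP? On the same geometries the calculation yields a barrier of 50.0 kcal/mol in electronic energy above the separated molecules at M06-2X/def2-TZVP//B3LYP-D3(BJ)/def2-SVP in the gas phase. As for the shift, going from B3LYP-D3(BJ)/def2-SVP to M06-2X/def2-TZVP//B3LYP-D3(BJ)/def2-SVP, in electronic energy in the gas phase, raises the barrier, counted from the separated molecules, by 2.7 kcal/mol.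

What comes out at ωB97M-V/def2-TZVP? On those geometries the calculation arrives at a barrier of 49.2 kcal/mol in electronic energy above the separated molecules at ωB97M-V/def2-TZVP//B3LYP-D3(BJ)/def2-SVP in the gas phase. As for the shift, going from B3LYP-D3(BJ)/def2-SVP to ωB97M-V/def2-TZVP//B3LYP-D3(BJ)/def2-SVP, in electronic energy in the gas phase, raises the barrier, counted from the separated molecules, by 1.9 kcal/mol.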